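`Fc1ccc([C@@H:1]2[CH2:7][CH:2]=[N:6]2)cc1>>Fc1ccc(/[CH:1]=[N:6]/[CH:2]=[CH2:7])cc1`

`CC(C)O[C@@H:1]1[CH2:7][CH:2]=[N:6]1>>CC(C)O/[CH:1]=[N:6]/[CH:2]=[CH2:7]`

The two reactions shown share their class: either one, taken from left to right as drawn, is a four-electron ring opening of a 1-azetine.

The reacting skeleton is the same in both reactions, and so are its atom labels. Each left-hand side holds a four-membered ring of three carbons and one nitrogen. In ring order, C1 is bonded to C7, C7 to C2, C2 to N6 and N6 back to C1, with C2-N6 drawn as the double bond. Each right-hand side holds an open chain in the order C7, C2, N6, C1, with a double bond at either end of it. C1-C7 breaks, and the ring is gone with it. C1-N6 rises to a double bond, C2-C7 rises to a double bond, and C2-N6 drops to a single bond. The one group that differs stands on C1, an atom whose bonds change, on both sides of each reaction. On the left-hand side it is next to C7 and N6 through C1; on the right-hand side it is next to N6 through C1. In the 4-fluorophenyl member, a ring carbon of the benzene ring is bonded to C1, and the fluorine stands opposite that carbon, further off. In the isopropoxy member, an oxygen is bonded to C1, and the isopropyl part stands on that oxygen.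

Only the medium changes; the reaction energies stay electronic and at B3LYP-D3(BJ)/def2-SVP; two reaction energies within 1.0 kcal/mol of each other are too close to call; otherwise the more negative one is named as the lower; either member's reaction energy is a difference between the reactant and the product, each at its lowest located minimum: right-hand side less left-hand side; the structures of reactants and products were optimised once, in the gas phase, and both media use them.

In the gas phase, -16.2 kcal/mol is computed as the reaction energy of the 4-fluorophenyl member, -21.0 kcal/mol as that of the isopropoxy member; the difference comes to 4.8 kcal/mol, and the lower value belongs to the isopropoxy member.

The reaction energies in a conductor-like polarizable continuum model of toluene are -15.7 kcal/mol (the 4-fluorophenyl member) and -20.5 kcal/mol (the isopropoxy member): a difference of 4.8 kcal/mol, and the isopropoxy member lies lower.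

The difference, the isopropoxy member's reaction energy less the 4-fluorophenyl member's, is itself a reaction energy: that of a formal exchange, the isopropoxy member's reaction run forwards and the 4-fluorophenyl member's run backwards.

Putting the conductor-like model of toluene in place of the gas phase shifts the 4-fluorophenyl member's reaction energy by +0.5 kcal/mol and the isopropoxy member's by +0.5 kcal/mol: the difference stays at -4.8 kcal/mol, the same to the tenth.

In this class, where 313 pairs of 264 reactions are counted, signs aside, the median is 0.5 kcal/mol for a reaction energy's shift and 0.2 kcal/mol for a difference's change, and 0.5 kcal/mol bounds the change in eight pairs out of ten; for the 232 pairs that can be ranked in the gas phase, the ranking in the conductor-like model of toluene is the same in 225, reversed in none and too close to call in 7; this pair was itself counted for the class.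

In the case of one more pair from this class, estimate the difference in the conductor-like model of toluene by the one in the gas phase; eight times out of ten the two lie within 0.5 kcal/mol; the lower member stays the lower in 225 of 232 pairs that can be ranked; a difference changes by 0.2 kcal/mol in the median, a reaction energy on its own shifts by 0.5 kcal/mol: at least twice as much; what is measured is the change of medium, not the error of the continuum model.

The rule holds exactly here: the difference is the same to the tenth at both settings; in the gas phase as in the conductor-like model of toluene, the lower reaction energy belongs to the isopropoxy member.

How often such an estimate holds was counted on some computed cases of the class; for further cases it may hold less often.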